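`[CoH:5]<-1(<-[C-]#[O+])(<-[C-:4]#[O+])(<-[CH:1]([C@H]([C@H](O)CN)O)=[CH2:6]1)<-[P:2](c1ccccc1)(c1ccccc1)c1ccccc1`

A: The organic partner is a terminal alkene, C1-C6, held side-on by Co5, and C1 carries a chain with hydroxyl groups that ends in an aminomethyl group. Here is the step, from the alkene hydride complex to the cobalt alkyl: `[CoH:5]<-1(<-[C-]#[O+])(<-[C-:4]#[O+])(<-[CH:1]([C@H]([C@H](O)CN)O)=[CH2:6]1)<-[P:2](c1ccccc1)(c1ccccc1)c1ccccc1>>[Co:5]([C@H:1]([C@@H](O)[C@H](O)CN)[CH3:6])(<-[C-]#[O+])(<-[C-:4]#[O+])<-[P:2](c1ccccc1)(c1ccccc1)c1ccccc1`
B: What kind of step is it?
A: The change drawn is an insertion of an alkene into a cobalt-hydrogen bond that gives the branched alkyl.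
B: What else sits on the metal?
A: The ligands on Co5 at the start include triphenylphosphine and two carbon monoxide ligands.
B: Good, let us take the step apart.
A: The energies and structures come from a neural network potential, OrbMol v2; OrbMol v2 aims to copy ωB97M-V/def2-TZVPD, and a small network trained at that level on similar steps corrected both geometries and energies.
B: Which atoms move?
A: C6-H5 forms while Co5-H5 and Co5-C6 turn into an agostic contact.
B: What holds H5 and C6 at the end?
A: Though it is not drawn, at the end H5 and C6 are still held by Co5, an agostic contact.
B: Where does the phosphine stand as H5 moves?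
A: At the start P2 stands beside H5 on Co5, and at the end it still stands beside H5.
B: How is the alkene set up against the hydride?
A: The alkene starts turned across the bond from Co5 to H5 and has not fully lined up at the saddle point.
B: And the forming bond?
A: At the transition state C6-H5 is 1.64 Å, at the end 1.16 Å.
B: The bonds that give way?
A: At the transition state Co5-H5 stands at 1.49 Å; it is 1.47 Å at the start and 1.74 Å at the end. At the transition state Co5-C6 reads 2.07 Å; it is 2.05 Å at the start and 2.19 Å at the end.
B: What about the alkene's own bond?
A: At the start C1-C6 is 1.40 Å, at the saddle point 1.42 Å, at the end 1.50 Å.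
B: And the link from C1 to cobalt?
A: At the saddle point Co5-C1 is 2.04 Å, at the end 1.96 Å.
B: What is the angle at the metal?
A: The angle C1-Co5-H5 is 85° in the transition state.
B: And the carbonyl ligand at C4?
A: Co5-C4 is 1.82 Å at the start, 1.78 Å at the saddle and 1.76 Å at the end.
B: Now the energies.
A: Gas-phase electronic energy is meant, counted from the starting minimum. The path takes a climb of 10.6 kcal/mol to the saddle point. One initial conformer stands behind the barrier.
B: Where does the step finish?
A: The end lies at 0.3 kcal/mol against the start, which counts as level.
B: What about the zero-point term?
A: The electronic energies include no zero-point energy, and a hydrogen moves in this step.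
B: Which spin state was used?
A: All three points were calculated with paired spins, as a singlet.
B: Were other ligand arrangements tried?
A: Forms with the ligands rearranged were not computed.
B: And the amine or the hydroxyl groups?
A: No other reactive group of the molecule was tried.
B: What of the steps around this one?
A: The other steps of the cycle were not calculated. The drawing fixed which carbon ends on cobalt, and the calculation did not choose it.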